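Start at the reactant end of the path, before any bond has started to change: the step as drawn is `CC(=O)c1cccc[c:4]1[O:1]/[C:8](C)=[N:9]/C>>CC(=O)c1cccc[c:4]1[N:9](C)[C:8](C)=[O:1]`, the plain reactant being `C/N=C(\C)Oc1ccccc1C(C)=O` and the plain product `CC(=O)c1ccccc1N(C)C(C)=O`. The step drawn here, read from left to right, is a Chapman rearrangement.

Reactant first. It is an aryl imidate: one benzene ring with two substituents on neighbouring ring carbons. Ring count for my own reference: six carbons, four of them carrying hydrogen and nothing else. One substituent is an acetyl group. The other is the imidate oxygen O1, attached to ring carbon C4. Walking outward from the ring: C4 is bonded to O1, O1 to C8, and C8 to N9 by a double bond. C8 also carries a methyl group, and N9 carries a methyl group as its other substituent. The reacting chain is C4, O1, C8, N9. Now what is on or beside it: O1 has no partner beyond C4 and C8, and the acetyl group stands on the ring carbon next to C4.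

Product next. It is a tertiary amide: N9 now bears three carbons, namely the ring carbon C4, its methyl carbon, and C8. C8 still bears its methyl group, and O1 is a carbonyl oxygen on C8 with no other partner. The acetyl group stands where it stood, on the ring carbon next to C4, and none of its bonds is among those that change.

Now the bookkeeping, bond by bond. C4-N9 forms: this new bond links the ring to nitrogen. C4-O1 breaks, and the ring gives up its oxygen. O1-C8 rises to a double bond. C8-N9 drops to a single bond. That makes one bond formed, one broken and two changing order, all among the same four atoms. Nothing leaves and nothing comes in: reactant and product are isomers, one molecule going to one molecule, with the aryl group moved from oxygen to nitrogen. Both methyl groups and the acetyl group ride along unchanged as drawn.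

Energies are electronic, at B3LYP-D3(BJ)/def2-SVP in the gas phase, counted from the minimum at the reactant end of the path; how far a bond has come means the share made of its change in Wiberg bond order between the path's two ends. The barrier comes to 32.3 kcal/mol, the reaction energy to -19.1 kcal/mol. The saddle point has C4-N9 at 1.76 Å (bond order 0.57) and C4-O1 at 1.57 Å (bond order 0.71). The 111 steps of its class, computed alike, have a median of 46% for how far the two forming and breaking bonds have come at the saddle point, and eight of ten lie between 45% and 47%; here it is 43% on the mean: this step lies under the lower end of that span. Cut in two at their median reaction energy, -18.7 kcal/mol, these steps stand so: the more downhill half has its saddle points at a median of 46%, the other half at 46%: within a point of each other: in this class the two halves do not part; this step is of the more downhill half. Three classes computed alike, in the order of their median reaction energies, each with that median and with the median of how far the bonds have come at its saddle points: 298 steps of the kind a 1,3-dipolar cycloaddition of an azimine to an alkyne: -50.3 kcal/mol, 30%; this step's own class, 111 steps: -18.7 kcal/mol, 46%; 215 steps of the kind a loss of dinitrogen from a 2,5-disubstituted tetrazole to a nitrile imine: +18.9 kcal/mol, 68%. Within one point of the median of this step's class: there lie eight of ten or more of its steps, and so much a next step of the class has to allow for.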